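`C[C:3](C)([CH2:8]C1OCCO1)[N+:4](=[O:2])[O-:7]`

On the left of this step a nitro group and two methyl groups sit on C3, and the fourth partner of C3 is C8, a methylene carbon that bears H8, a second hydrogen and a ring carbon of a cyclic acetal. The step as drawn is `C[C:3](C)([CH2:8]C1OCCO1)[N+:4](=[O:2])[O-:7]>>C[C:3](C)=[CH:8]C1OCCO1.[N:4](=[O:2])[OH:7]`. The step drawn here, read from left to right, is a five-centre loss of nitrous acid from a nitroalkane. The reactant is `C[C:3](C)([CH2:8]C1OCCO1)[N+:4](=[O:2])[O-:7]`. Its acetal ring has five members, three carbons and two oxygens, and both oxygens are bonded to the one ring carbon that carries the side chain. In the nitro group, N4 has a formal positive charge, O7 has a formal negative charge, and O2 is double-bonded to N4. The product side holds two separate molecules. One is the alkene `C[C:3](C)=[CH:8]C1OCCO1`, where C8-C3 rises to a double bond, with two methyl groups on C3 and, on C8, one hydrogen and the acetal ring. The other is nitrous acid, `[O:2]=[N:4][OH:7]`, in which N4 is bonded to O2 and O7, O7 bears the former H8, and neither N4 nor O7 has a formal charge. H8-O7 is the new bond. H8-C8 breaks as H8 passes from C8 to O7, and C3-N4 breaks as N4 leaves C3 with both its oxygens. Reaction energies are differences between the separate, relaxed molecules of the two sides; the energies are electronic, in the gas phase; one set of geometries, optimised at B3LYP-D3(BJ)/def2-SVP, serves both levels. From B3LYP-D3(BJ)/def2-SVP to B3LYP-D3(BJ)/def2-TZVP this step's reaction energy goes from 30.0 kcal/mol to 21.4 kcal/mol; the shift is -8.6 kcal/mol. Among the 94 steps counted for this class, the shift has its median at -6.4 kcal/mol; -7.4 kcal/mol to -5.5 kcal/mol holds eight of ten; this step, one of those counted, lies under that span. Given a further step of the class, its reaction energy at B3LYP-D3(BJ)/def2-SVP less 6.4 kcal/mol stands for the one at B3LYP-D3(BJ)/def2-TZVP, give or take 1.0 kcal/mol, as far as that span reaches from the median; the margin tells how well the one level can stand in for the other in this class, not how accurate either is. Worked on this step, 30.0 kcal/mol less 6.4 kcal/mol makes 23.6 kcal/mol; the calculation at B3LYP-D3(BJ)/def2-TZVP has 21.4 kcal/mol; the difference, 2.2 kcal/mol, is outside the margin; without the median shift the two values lie 8.6 kcal/mol apart.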